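Read the groups off the structures as drawn: `F[C:10]([CH:6]=[C:1]=[O:4])=[O:7].CO[C:9]#[CH:2]>>CO[c:9]1[o:7][c:10](F)[cH:6][c:1](=[O:4])[cH:2]1`. In the alpha-oxoketene, a fluorine and the carbonyl oxygen O7 both sit on C10. Next to C10 stands C6, which bears one hydrogen and links C10 to C1, the ketene carbon that holds O4. In the alkyne, a methoxy group sits on C9, and C2 at the other end of the triple bond carries one hydrogen. What must happen? Two bonds form, O7-C9 and C1-C2. The product has a ring of six atoms. The step drawn here, read from left to right, is a [4+2] cycloaddition of an alpha-oxoketene with an alkyne to a 4H-pyran-4-one.

Now, how high is the pass, and which number do you call the barrier? One saddle point can carry several numbers, all correct, so you need to know which convention you are reading. The level is ωB97M-V/def2-TZVP//B3LYP-D3(BJ)/def2-SVP in the gas phase and the energies are given in electronic energy, unless something else is named; a barrier is counted from the separated molecules. On that footing the step has a barrier of 7.5 kcal/mol in electronic energy above the separated molecules at ωB97M-V/def2-TZVP//B3LYP-D3(BJ)/def2-SVP in the gas phase.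

What happens when you bring in the zero-point energy? The calculation arrives at a barrier of 8.2 kcal/mol in electronic energy with zero-point energy above the separated molecules at ωB97M-V/def2-TZVP//B3LYP-D3(BJ)/def2-SVP in the gas phase. And enthalpy? Going from electronic energy to enthalpy at B3LYP-D3(BJ)/def2-SVP in the gas phase moves the barrier, counted from the separated molecules, by 0.5 kcal/mol, which counts as about the same. The step then has a barrier of 8.0 kcal/mol in enthalpy above the separated molecules at ωB97M-V/def2-TZVP//B3LYP-D3(BJ)/def2-SVP in the gas phase.

What about free energy? Going from electronic energy to free energy (harmonic, 1 atm) at B3LYP-D3(BJ)/def2-SVP in the gas phase raises the barrier, counted from the separated molecules, by 12.0 kcal/mol. The computed value is a barrier of 19.5 kcal/mol in free energy (harmonic, 1 atm) above the separated molecules at ωB97M-V/def2-TZVP//B3LYP-D3(BJ)/def2-SVP in the gas phase. Does the treatment of the low modes change it? With that treatment you read a barrier of 20.5 kcal/mol in free energy (low modes after Grimme, 1 atm) above the separated molecules at ωB97M-V/def2-TZVP//B3LYP-D3(BJ)/def2-SVP in the gas phase.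

One choice remains. The standard state of a free energy is the fixed reference concentration at which each dissolved species is taken to be present. On the molar footing the harmonic treatment gives a barrier of 17.6 kcal/mol in free energy (harmonic, 1 M) above the separated molecules at ωB97M-V/def2-TZVP//B3LYP-D3(BJ)/def2-SVP in the gas phase. The Grimme treatment on that footing gives a barrier of 18.6 kcal/mol in free energy (low modes after Grimme, 1 M) above the separated molecules at ωB97M-V/def2-TZVP//B3LYP-D3(BJ)/def2-SVP in the gas phase.

Where does the step lead? The path shows a reaction energy in electronic energy between the minima at the two ends of the path at B3LYP-D3(BJ)/def2-SVP in the gas phase that comes to -53.8 kcal/mol. The step has a reaction energy in electronic energy between the minima at the two ends of the path at ωB97M-V/def2-TZVP//B3LYP-D3(BJ)/def2-SVP in the gas phase that comes to -50.2 kcal/mol.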